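The step `CC(C)(C)/[N:7]=[C:6](C)/[CH:2]=[C:9](/C)[CH3:8]>>CC(C)(C)[NH:7]/[C:6](C)=[CH:2]\[C:9](C)=[CH2:8]` asks for one new bond, H8-N7, and the loss of another, H8-C8. H8 starts on C8, a methyl carbon attached to C9, and ends on N7, which also carries the tert-butyl group. Between these two atoms runs the chain of C9, C2 and C6. In the reactant, C9-C2 and C6-N7 are drawn double, while C8-C9 and C2-C6 are drawn single; the product reverses this. As drawn, C8-C9 rises to a double bond, C2-C6 rises to a double bond, C9-C2 drops to a single bond and C6-N7 drops to a single bond. C6 and C9 each keep their methyl group, and C2 keeps its one hydrogen. In the product, N7 is bonded to the former H8, C6 and the tert-butyl carbon, and C8 has become a methylene end. The step drawn here, read from left to right, is a [1,5] sigmatropic shift of hydrogen from a methyl group, cis to the imine carbon and facing the lone pair of nitrogen, to the nitrogen of a 1-azadiene, giving a dienamine.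

The saddle point and the minima on both sides of it were optimised at B3LYP-D3(BJ)/def2-SVP, and every other level named below is a single point on those structures. How high is the saddle point that H8 has to pass on its way from C8 to N7? How far does that number differ from level to level? And what energy separates the two ends of the step at each level?

The setting, unless another is named: electronic energy, B3LYP-D3(BJ)/def2-SVP, the gas phase, with a barrier measured from the reactant at its lowest located minimum. For the passage of H8, the calculation finds a barrier of 23.1 kcal/mol above the reactant at its lowest located minimum, in electronic energy at B3LYP-D3(BJ)/def2-SVP in the gas phase. The opening single point on these structures returns a barrier of 24.8 kcal/mol above the reactant at its lowest located minimum, in electronic energy at B3LYP-D3(BJ)/def2-TZVP//B3LYP-D3(BJ)/def2-SVP in the gas phase. A change of both functional and basis set brings a barrier of 21.0 kcal/mol above the reactant at its lowest located minimum, in electronic energy at PBE0-D3(BJ)/def2-SVP//B3LYP-D3(BJ)/def2-SVP in the gas phase. Its companion single point yields a barrier of 22.5 kcal/mol above the reactant at its lowest located minimum, in electronic energy at PBE0-D3(BJ)/def2-TZVP//B3LYP-D3(BJ)/def2-SVP in the gas phase. The remaining level of the set gives a barrier of 28.4 kcal/mol above the reactant at its lowest located minimum, in electronic energy at M06-2X/6-31G(d)//B3LYP-D3(BJ)/def2-SVP in the gas phase.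

Now the two ends of the step. Reactant and product are separated by a reaction energy that comes to 0.4 kcal/mol between the reactant and the product, each at its lowest located minimum, in electronic energy at B3LYP-D3(BJ)/def2-SVP in the gas phase. The opening single point returns a reaction energy that comes to 0.3 kcal/mol between the reactant and the product, each at its lowest located minimum, in electronic energy at B3LYP-D3(BJ)/def2-TZVP//B3LYP-D3(BJ)/def2-SVP in the gas phase. The next entry in the same sequence is a reaction energy that comes to -0.3 kcal/mol between the reactant and the product, each at its lowest located minimum, in electronic energy at PBE0-D3(BJ)/def2-SVP//B3LYP-D3(BJ)/def2-SVP in the gas phase. Its companion single point yields a reaction energy that comes to -0.3 kcal/mol between the reactant and the product, each at its lowest located minimum, in electronic energy at PBE0-D3(BJ)/def2-TZVP//B3LYP-D3(BJ)/def2-SVP in the gas phase. The remaining level of the set gives a reaction energy that comes to 3.9 kcal/mol between the reactant and the product, each at its lowest located minimum, in electronic energy at M06-2X/6-31G(d)//B3LYP-D3(BJ)/def2-SVP in the gas phase.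

Each single point can now be held against the level at which the structures were optimised. For the opening comparison, from B3LYP-D3(BJ)/def2-SVP to B3LYP-D3(BJ)/def2-TZVP//B3LYP-D3(BJ)/def2-SVP the barrier, counted from the reactant at its lowest located minimum, rises by 1.7 kcal/mol; both barriers are in electronic energy in the gas phase. In the next comparison, from B3LYP-D3(BJ)/def2-SVP to PBE0-D3(BJ)/def2-SVP//B3LYP-D3(BJ)/def2-SVP the barrier, counted from the reactant at its lowest located minimum, falls by 2.1 kcal/mol; both barriers are in electronic energy in the gas phase. For its companion single point, from B3LYP-D3(BJ)/def2-SVP to PBE0-D3(BJ)/def2-TZVP//B3LYP-D3(BJ)/def2-SVP the barrier, counted from the reactant at its lowest located minimum, moves by 0.6 kcal/mol: the two values count as about the same; both barriers are in electronic energy in the gas phase. For the remaining level, from B3LYP-D3(BJ)/def2-SVP to M06-2X/6-31G(d)//B3LYP-D3(BJ)/def2-SVP the barrier, counted from the reactant at its lowest located minimum, rises by 5.3 kcal/mol; both barriers are in electronic energy in the gas phase.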